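`Fc1ccc([C:3]#[N+:7][O-:8])cc1.C1CC1[C:1]#[CH:2]>>Fc1ccc(-[c:3]2[n:7][o:8][c:1](C3CC3)[cH:2]2)cc1`

`Fc1ccc([C:3]#[N+:7][O-:8])cc1.FC(F)(F)[C:1]#[CH:2]>>Fc1ccc(-[c:3]2[n:7][o:8][c:1](C(F)(F)F)[cH:2]2)cc1`

The two reactions drawn here belong to one class: read from left to right, each is a 1,3-dipolar cycloaddition of a nitrile oxide to an alkyne.

One change separates the two structures: the group on C1 of the alkyne is a cyclopropyl group in the cyclopropyl member and a trifluoromethyl group in the trifluoromethyl member. The rest of the drawing is identical. Note for later: the cyclopropyl group is a three-membered carbon ring joined through one ring carbon, and the trifluoromethyl group is one carbon carrying three fluorines.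

Both members use the same nitrile oxide. A benzene ring with fluorine para to the reacting chain is attached at C3, and the chain runs C3, N7, O8. C3-N7 is drawn triple, N7 has the formal plus charge, and O8 has the formal minus charge. The alkyne partner has its triple bond between C1 and C2, and C2 is the terminal carbon with one hydrogen.

Two bonds form in both members: C3-C2 and O8-C1. No bond breaks in the drawing. C3-N7 and C2-C1 each drop from triple to double. The changed group sits directly on C1, an atom that gains a bond.

Each product is an isoxazole, a five-membered ring running C3, N7, O8, C1, C2 and back to C3. The fluorophenyl ring stays on C3, the hydrogen stays on C2, and C1 keeps the member's own group.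

Which barrier is the lower is said only for gaps over 1.0 kcal/mol; no structure is optimised anew for either level: the geometries are those of B3LYP-D3(BJ)/def2-SVP; for either member a barrier is the height above the separated molecules; all barriers here are electronic energies in the gas phase.

At B3LYP/def2-SVP, the cyclopropyl member has a barrier of 16.2 kcal/mol and the trifluoromethyl member one of 14.5 kcal/mol, a gap of 1.7 kcal/mol with the trifluoromethyl member as the lower.

For the cyclopropyl member the barrier at B3LYP-D3(BJ)/def2-SVP is 10.6 kcal/mol, for the trifluoromethyl member it is 9.0 kcal/mol; the gap is 1.6 kcal/mol, and the lower barrier is the trifluoromethyl member's.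

Going from B3LYP/def2-SVP to B3LYP-D3(BJ)/def2-SVP, the barrier of the cyclopropyl member moves by -5.6 kcal/mol, that of the trifluoromethyl member by -5.5 kcal/mol; with its sign, as the trifluoromethyl member's barrier less the cyclopropyl member's, the gap reads -1.7 kcal/mol and then -1.6 kcal/mol: a move of 0.1 kcal/mol.

Across 182 counted pairs of 139 reactions in this class, a gap moves by 0.5 kcal/mol in the median where a barrier moves by 6.2 kcal/mol (sizes alone), and by 1.0 kcal/mol or less in eight pairs of ten; 102 of the pairs have a gap that is called at B3LYP/def2-SVP: at B3LYP-D3(BJ)/def2-SVP the order is kept in 87 of these, turned round in none and too close to call in 15; this pair is among those counted.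

Should a further pair of this class come up, take the gap at B3LYP/def2-SVP as the estimate of the gap at B3LYP-D3(BJ)/def2-SVP, usually to within 1.0 kcal/mol; a single barrier is another matter: its median move, 6.2 kcal/mol, is at least twice the gap's, 0.5 kcal/mol; these numbers are on the change of level alone, not on how true either level is.

Here the gap moves by 0.1 kcal/mol, which is within the allowance of 1.0 kcal/mol; the trifluoromethyl member has the lower barrier at B3LYP/def2-SVP and at B3LYP-D3(BJ)/def2-SVP alike: the order holds.

How often such an estimate holds was counted on some computed cases of the class; for further cases it may hold less often.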